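As a bench chemist I start with the groups around the reacting atoms in this drawing: `C[Se@:2](=[O:6])[C@@:3](C)(Cc1c(F)c(F)c(F)c(F)c1F)[CH3:1]>>C[Se:2][OH:6].C[C:3](Cc1c(F)c(F)c(F)c(F)c1F)=[CH2:1]`. The step drawn here, read from left to right, is a selenoxide syn elimination.

The left side is one neutral molecule, `C[Se@](=O)C(C)(C)Cc1c(F)c(F)c(F)c(F)c1F`. Its selenium, Se2, carries a methyl group and a double-bonded oxygen, O6, and its remaining bond runs to C3. That carbon is tertiary, with no hydrogen of its own. It carries two methyl groups and a pentafluorobenzyl group, a benzylic methylene joined to a ring with five fluorines. One of those two methyl groups is C1, and one of its three hydrogens is named H1. Se2 is also drawn with a defined configuration. Reading along the chain, C1 is joined to C3, C3 to Se2 and Se2 to O6, so the carbon holding H1 and the oxygen that receives it belong to one molecule.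

The right side has two molecules. One is `C[Se:2][OH:6]`, methaneselenenic acid, with the former H1 now on O6. The other is `[CH2:1]=[C:3](C)Cc1c(F)c(F)c(F)c(F)c1F`, an alkene with a methylene end at C1 and the pentafluorobenzyl group on C3.

H1-O6 is the new bond on the product side. H1-C1 breaks, and C3-Se2 is lost, which separates the selenium piece from the carbon skeleton. C1-C3 rises to a double bond. The selenium-oxygen bond is drawn double on the left and single on the right.

Energies, geometries and harmonic frequencies alike come from B3LYP-D3(BJ)/def2-SVP, gas phase; throughout this class one molecule becomes two; for both reaction energies the reactant side's energy is taken off the product side's: a difference between the separate, relaxed molecules of the two sides. The electronic reaction energy of this step, 4.2 kcal/mol, becomes 2.3 kcal/mol with zero-point energy: the correction amounts to -1.9 kcal/mol. The correction is a change in zero-point energy, the energy that every vibration keeps even at absolute zero: one molecule ends as two, so some vibrations have turned into free motion, and the product side holds less zero-point energy. For the 8,144 computed steps of whatever class in which one molecule becomes two, the largest with 24 non-hydrogen atoms, the median correction is -3.8 kcal/mol, four in five from -5.0 kcal/mol to -2.4 kcal/mol; for any such step of a class not counted here: take 3.8 kcal/mol off its electronic reaction energy; margin 1.4 kcal/mol. -2.3 kcal/mol is the median correction of 106 counted steps of this one class; four in five of them lie from -2.7 kcal/mol to -1.9 kcal/mol; this step lies at the upper end of that range. For a further step of the class: take 2.3 kcal/mol off its electronic reaction energy to obtain the one with zero-point energy; margin 0.4 kcal/mol, that range's farthest reach from its median; it is the correction's spread that the margin measures: how accurate the reaction energy is at this level is another matter. Worked on this step, the rule by the count of molecules gives 0.4 kcal/mol; computed: 2.3 kcal/mol; 1.9 kcal/mol apart, outside the count's margin of 1.4 kcal/mol. Worked with the class's median, 4.2 kcal/mol less 2.3 kcal/mol comes to 1.9 kcal/mol, 0.4 kcal/mol from the computed 2.3 kcal/mol, inside the class's margin of 0.4 kcal/mol; on this step the class's rule is the closer of the two.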